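The forecaster thought at once of a methyl radical meeting a ring carbon on seeing `c1c2ncccc2cc(c1)C(Nc1s[c:3]2[cH:4][c:8](Oc3cc(ncc3)C(NC)=O)ccc2n1)=O.[CH3:7]>>[C:8]1(Oc2cc(ncc2)C(NC)=O)C=Cc2[c:3](sc(n2)NC(=O)c2ccc3ncccc3c2)[C@H:4]1[CH3:7]`.

What do the structures fix? In the substrate, C4 carries one hydrogen and stands between C3, which bears the ring sulfur, and C8, which bears the ether oxygen. C7 is the carbon of the methyl radical. C4-C7 forms, and C8-C4 and C3-C4 each drop to a single bond. In the product, C4 carries both the hydrogen and the methyl group. In kind, the step is an addition of a small carbon radical to a ring carbon of a six-membered aromatic ring.

How high should the barrier be? The forecaster reasoned from the addition of a methyl radical to plain benzene. That addition should cost energy because aromatic character would be partly lost while the new carbon-carbon bond was only beginning to form. The forecaster argued that the fused ring would be less strongly aromatic than benzene. Sulfur and the thiazole ring should spread the developing spin. The oxygen on C8 should give a small stabilization through its lone pair. Polar effects should be small, and C4 should be easy to reach with only hydrogen on it. Dispersion attraction to the large molecule should lower the transition state a little further. The forecaster concluded that the barrier would lie a little below the benzene case.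

How long should the forming bond be at the saddle point? The forecaster expected a clearly exothermic step and an early transition state. C4-C7 should remain long at that transition state.

What does the calculation rest on? Numbers mean gas-phase electronic energy, counted from the separate molecules. Both energies and geometries were taken from OrbMol v2, which is a neural network potential.

Now the energy. The calculation arrives at a barrier that comes to 7.3 kcal/mol. The blind forecast of 7.0 kcal/mol for the barrier came out 0.3 kcal/mol too low. For the whole step, the computation shows a reaction energy that comes to -21.2 kcal/mol between the isolated, relaxed molecules of both sides. The path started from a single starting conformer.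

Now the geometry. Two ring bonds meet at C4. The bond toward C8 shows C8-C4 of length 1.38 Å at the path's reactant end, C8-C4 measuring 1.40 Å at the saddle and C8-C4 measuring 1.50 Å at the end of the path. The bond toward C3 shows C3-C4 of length 1.39 Å at the start of the path, C3-C4 measuring 1.41 Å at the saddle point and C3-C4 measuring 1.50 Å at the path's end.

The new bond remains. The optimised structures show C4-C7 measuring 1.54 Å at the path's product end and C4-C7 measuring 2.21 Å in the transition structure. The forecast of 2.29 Å for C4-C7 came out 0.08 Å too long. The potential stands in for ωB97M-V with def2-TZVPD. A correction fitted to DFT on steps of this kind raised the energy of the separated reactants by four tenths of a kcal/mol.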